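On the imine side of `[CH3:3][OH:1].C/[N:7]=[CH:5]/c1ccccc1Cl>>[CH2:3]=[O:1].C[NH:7][CH2:5]c1ccccc1Cl`, a methyl group sits on N7, and C5 carries one hydrogen and a phenyl ring with chlorine on the ring carbon next to the one bonded to C5. On the alcohol side, C3 carries three hydrogens, H3 among them, and O1 carries H1.

The step drawn here, read from left to right, is an uncatalysed transfer of two hydrogens from an alcohol to an imine.

Where does each hydrogen start, and where does it end? H3 passes from C3 to C5: H3-C3 breaks and H3-C5 forms. H1 passes from O1 to N7: O1-H1 breaks and H1-N7 forms.

What becomes of the bond between C3 and O1? C3-O1 rises to a double bond, and methanol becomes formaldehyde, with two hydrogens on C3 and none on O1.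

What becomes of the bond between C5 and N7? C5-N7 drops to a single bond, and the imine becomes an amine: N7 bears the methyl group, the former H1 and C5, and C5 bears two hydrogens and the chlorophenyl ring.

Every structure stays as optimised in the gas phase; a solvent model changes the energy alone; barriers are heights above the separated molecules; one level serves throughout, B3LYP-D3(BJ)/def2-SVP, and the energies are electronic.

The barrier of this step is 19.7 kcal/mol in the gas phase, 20.3 kcal/mol in a conductor-like polarizable continuum model of toluene: a change of +0.6 kcal/mol.

Among the steps counted for the class, 167 in all, eight of ten shifts lie from +0.4 kcal/mol to +1.1 kcal/mol, around a median of +0.8 kcal/mol; this step belongs to those counted and lies within that span.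

For a further step that belongs to this class, the class's rule gives that step's barrier in the conductor-like model of toluene as the one in the gas phase plus 0.8 kcal/mol, plus or minus 0.4 kcal/mol (so far does the span reach from its median); the margin is as wide as the shift scatters in the class and says nothing of a model's accuracy.

Carried out on this step, the rule gives 19.7 kcal/mol plus 0.8 kcal/mol, that is 20.5 kcal/mol; the barrier computed in the conductor-like model of toluene is 20.3 kcal/mol, a distance of 0.2 kcal/mol, inside the margin; had nothing been added, 0.6 kcal/mol would lie between the two. This step's gas-phase barrier is better taken from ωB97M-V/def2-TZVP, which on the same geometries gives 29.9 kcal/mol.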